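In `C[S:4]c1cc(F)cc(F)c1.C[C:8](=[O:2])[O:1][OH:3]>>C[S@:4](c1cc(F)cc(F)c1)=[O:3].C[C:8]([OH:2])=[O:1]`, the bonds to be made are S4-O3 and H3-O2, and the bonds to be broken are O3-H3 and O3-O1. The step drawn here, read from left to right, is an oxidation of a sulfide or thiophene at sulfur by a peracid. The sulfide is `C[S:4]c1cc(F)cc(F)c1`. Its sulfur atom, S4, has two carbon substituents: a methyl group and a six-membered benzene ring. Two fluorine atoms stand on that ring, each meta to the ring carbon bonded to S4 and meta to each other. S4 bears no oxygen in this reactant. The peracid is peracetic acid, `C[C:8](=[O:2])[O:1][OH:3]`. Its carbon C8 has three substituents: a methyl group, O2 as a doubly bonded carbonyl oxygen, and O1 by a single bond. O1 is bonded to C8 and to O3, and O3 is the terminal oxygen of the chain, carrying H3. No atom in any of the four drawn structures has a formal charge.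

S4 and O3 stand in different molecules, so S4-O3 is the bond that joins the two reactants. O3 has a bond to O1 on the left of the equation and none on the right, where O3-O1 breaks and S4-O3 forms. H3 remains in the fragment derived from the peracid, with O3-H3 breaking and H3-O2 forming. At C8, the O1-C8 bond rises to a double bond and C8-O2 drops to a single bond. New on the right are the sulfoxide `C[S@@:4](=[O:3])c1cc(F)cc(F)c1`, in which S4 bears doubly bonded O3 beside the methyl group and the ring and has a drawn configuration, and acetic acid, `C[C:8](=[O:1])[OH:2]`, in which O2 bears the former H3 and O1 is the carbonyl oxygen.

Both barriers count from the separated molecules, at B3LYP-D3(BJ)/def2-SVP, with geometries and harmonic frequencies of that level, as ideal gases at 298.15 K and 1 atm each; in this class two molecules meet at the saddle point. Added here are the changes in zero-point energy and thermal enthalpy and the entropy term, which is minus the temperature times the change in entropy. 7.6 kcal/mol in electronic energy, 17.7 kcal/mol in free energy: a correction of +10.1 kcal/mol. The entropy term alone comes to +10.5 kcal/mol: at the saddle point two molecules move as one unit, and free motion has turned into vibration. 69 reactions counted for the class: a median correction of +10.5 kcal/mol, four in five between +9.8 kcal/mol and +11.9 kcal/mol; here it lies inside that range. Among these reactions a correction of +10.5 kcal/mol brought the electronic barrier to the one in free energy, within a margin of 1.4 kcal/mol, in at least four cases in five. 7.6 kcal/mol plus 10.5 kcal/mol makes 18.1 kcal/mol; computed: 17.7 kcal/mol; the gap, 0.4 kcal/mol, lies inside the margin.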